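At the reactant end of the path, before any bond has started to change, the molecule is an imidate, `C/[N:1]=[C:8](\C)[O:2][c:5]1ccc(-c2ccco2)cc1`. Its central carbon, C8, has three neighbours as drawn: the carbon of a methyl group, the nitrogen N1, joined to it by a double bond, and the oxygen O2, joined to it by a single bond. N1 has two neighbours, C8 and the carbon of a second methyl group, and it carries no hydrogen. O2 links C8 to C5, which is a ring carbon. That ring is a six-membered benzene ring. Both ring neighbours of C5 carry a hydrogen. The ring carbon para to C5 carries a furan ring, attached through the furan carbon next to the furan oxygen. The furan ring has five ring atoms, four of them carbon.

The step as drawn is `C/[N:1]=[C:8](\C)[O:2][c:5]1ccc(-c2ccco2)cc1>>C[N:1]([C:8](C)=[O:2])[c:5]1ccc(-c2ccco2)cc1`. The step drawn here, read from left to right, is a Chapman rearrangement.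

Reading the two sides against each other, the substituted benzene ring moves from oxygen to nitrogen within one molecule. C5-N1 forms. C5-O2 breaks. O2-C8 rises to a double bond, and C8-N1 drops to a single bond. One bond thus forms and one breaks, and the two others change their order between atoms that stay joined. The product is an amide, `C[C:8](=[O:2])[N:1](C)[c:5]1ccc(-c2ccco2)cc1`. In it N1 has three neighbours: the methyl carbon, C8 and C5. O2 has the single neighbour C8 and is the carbonyl oxygen. C8 has the same three neighbours as in the imidate, and its methyl group stays on it. C5 now carries nitrogen where it carried oxygen, with the same two ring neighbours. The group arriving at C5 is thus a nitrogen bearing a methyl group and an acetyl group. The group departing from C5 is the oxygen of that same unit. The methyl group on N1, the methyl group on C8 and the furan ring stand the same on both sides of the arrow.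

A bond's progress is the share made of its change in Wiberg bond order from end to end of the path; the energies, electronic, in the gas phase, at B3LYP-D3(BJ)/def2-SVP, count from the minimum at the reactant end of the path. This step's barrier is 40.1 kcal/mol and its reaction energy -19.1 kcal/mol. The saddle point in numbers: C5-N1 1.81 Å (bond order 0.52) and C5-O2 1.69 Å (bond order 0.59). There the two forming and breaking bonds have come 45% of their way on the mean; in its class, 111 steps computed alike, the median is 46% and eight of ten lie between 45% and 47%: this step lies at the lower edge of that span, within a point of its end. Of these steps the half with a reaction energy of -18.7 kcal/mol or under has its saddle points at a median of 46%, the other half at 46%: within a point of each other: in this class the two halves do not part; this step is of the more downhill half. Taken class by class, 116 classes computed alike: the classes' saddle points lie at a median of 27% in the third with the most downhill median reaction energies (-107.7 kcal/mol to -31.9 kcal/mol), 40% in the middle third, 51% in the third at the uphill end (-6.0 kcal/mol to +37.8 kcal/mol); this step's class, at -18.7 kcal/mol, belongs to the middle third; for related steps textbooks know this direction, the more downhill the earlier the saddle point, as the Hammond postulate. In this step's class the bonds have come within one point of the class's median in eight of ten or more of the steps: so much to allow for on a next step of the class.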